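Two bonds have to be made in `O=[C:6]=[C:7](F)F.CC(C)(Cl)[C:2]#[CH:4]>>CC(C)(Cl)[C:2]1=[CH:4][C:7](F)(F)[C:6]1=O`, C7-C4 and C6-C2; none is drawn as breaking outright, but C7-C6 drops to a single bond and C2-C4 goes from triple to double. As drawn, from left to right, this step is a [2+2] cycloaddition of a ketene with an alkyne to a cyclobutenone. Partner A is `O=[C:6]=[C:7](F)F`, which bears C6 and C7, and partner B is `[CH:4]#[C:2]C(C)(C)Cl`, which bears C2 and C4. C7 carries two fluorine atoms, and C6 carries the carbonyl oxygen. C4 carries a hydrogen atom, while C2 carries a carbon with two methyl groups and a chlorine atom. Each new bond pairs an atom of partner A with an atom of partner B: the carbonyl carbon C6 meets the substituted alkyne carbon C2, and the difluorinated carbon C7 meets the terminal carbon C4. The product holds a four-membered ring with a carbon-carbon double bond in it and a carbonyl group on it.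

Several matters remain open from the drawing alone. Do the two new bonds grow at one pace, or does one of them come further by the saddle point? Which partner gives electrons? How high is the barrier, and what does bending each partner into shape cost?

The saddle point, which has a single imaginary frequency of 274i cm-1, shows C7-C4 at 2.70 Å and C6-C2 at 1.96 Å at the transition state. To gauge the progress of each bond, note that the bond orders are of Wiberg's kind, in the IAO basis and the charges are IAO charges, at B3LYP-D3(BJ)/def2-SVP. In these terms, the bond order of C7-C4 at the transition state, 0.10, is smaller than that of C6-C2, 0.34. Measured against the whole path, C6-C2 has made 33% of its change in bond order at the transition state, whereas C7-C4 has made 10% of its change in bond order. Across the saddle, C6-C2 makes up 96% of the stretching of the two forming bonds in the imaginary mode. Along the path C7-C4 lags behind C6-C2, and along the path the bonds change in one stage. The transition state is early: on average the two forming bonds stand at 22% of their change in bond order at the transition state. For comparison, the ring bonds reach C6-C2 measuring 1.50 Å at the product end of the path and C7-C4 measuring 1.52 Å.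

Which way do electrons pass between the partners? The frontier orbitals offer two pairings, and the gap from the HOMO of partner B to the LUMO of partner A at B3LYP-D3(BJ)/def2-SVP, 4.8 eV, is smaller than the gap from the HOMO of partner A to the LUMO of partner B at B3LYP-D3(BJ)/def2-SVP, 6.3 eV. The carbonyl carbon runs from 0.33 e on C6 at the reactant end of the path to 0.26 e on C6 at the transition state. The terminal alkyne carbon runs from -0.21 e on C4 at the reactant end of the path to -0.12 e on C4 at the transition state.

How high, then, is the barrier? In what comes now, unless something else is named, an energy here is a free energy (low modes after Grimme, 1 M) at ωB97M-V/def2-TZVP on geometries from B3LYP-D3(BJ)/def2-SVP in the gas phase and a barrier is counted from the separated molecules. The calculation arrives at a barrier of 18.9 kcal/mol in free energy (low modes after Grimme, 1 M) above the separated molecules at ωB97M-V/def2-TZVP//B3LYP-D3(BJ)/def2-SVP in the gas phase. What does each partner pay, in electronic energy, to reach its shape at the saddle point, and what comes back from their contact? Here the 16.2 kcal/mol of electronic energy to distort partner A, the 3.5 kcal/mol of electronic energy to distort partner B and the electronic interaction energy of -16.7 kcal/mol between them add up to the barrier of 3.0 kcal/mol in electronic energy above the separated molecules at B3LYP-D3(BJ)/def2-SVP in the gas phase. Where does the step end? Its end carries a reaction energy that comes to -60.2 kcal/mol in free energy (low modes after Grimme, 1 M) between the separate, relaxed molecules of the two sides at ωB97M-V/def2-TZVP//B3LYP-D3(BJ)/def2-SVP in the gas phase.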